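Which bonds have to be made and broken in `CC/[N:9]=[CH:3]/[N:8](C)[C:7](C)=O>>CC[N:9](/[CH:3]=[N:8]/C)[C:7](C)=O`?

The step drawn here, read from left to right, is a 1,3-shift of an acyl group between the two nitrogens of an amidine.

Between which atoms do the changes run? The bond C7-N9 forms and the bond C7-N8 breaks. In the same step, N8-C3 rises to a double bond and C3-N9 drops to a single bond. All four bonds lie in one chain of atoms through C7, N8, C3 and N9. In the reactant, C7 and N9 are three bonds apart along that chain.

What is the reactant? It is an open-chain amidine whose central carbon, C3, bears one hydrogen and stands between two nitrogens. N9 is doubly bonded to C3 and carries an ethyl group. N8 is singly bonded to C3 and carries a methyl group and the acetyl group, through its carbon C7. C7 bears a methyl group and a doubly bonded oxygen. Neither side of the reaction holds a ring.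

What stays where it is? The ethyl group stays on N9, the methyl group on N8 and the hydrogen on C3. The methyl group and the oxygen stay on C7, and as drawn no bond to that oxygen changes.

What is new in the product? The acetyl group now stands on N9, which has three neighbours: the ethyl group, C3 and C7. N8 has two neighbours, its methyl group and C3, and the double bond of the amidine now ends on N8. The two nitrogens carry different alkyl groups, so the product is an isomer of the reactant and a different molecule.

Barriers from the reactant at its lowest located minimum, in electronic energy, in the gas phase, on geometries optimised at B3LYP-D3(BJ)/def2-SVP.

At B3LYP-D3(BJ)/def2-SVP this step's barrier is 40.8 kcal/mol, at ωB97M-V/def2-TZVP 41.6 kcal/mol: a move by +0.8 kcal/mol.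

Of its class 59 steps are computed alike: for them that move has a median of +1.4 kcal/mol, and eight of ten lie between +0.7 kcal/mol and +2.0 kcal/mol: this step lies inside that span.

The barrier at B3LYP-D3(BJ)/def2-SVP with the class's median added came within 0.7 kcal/mol of the barrier at ωB97M-V/def2-TZVP in eight of ten or more of these steps: allow for as much on a next step of the class.

This step's own sum, 42.2 kcal/mol, misses its barrier at ωB97M-V/def2-TZVP by 0.6 kcal/mol: within the allowance; without the median added the miss is 0.8 kcal/mol; this step is one of the 59 steps counted.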